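I look at `[CH:6]#[N+:8][NH-:1]`. It is a chain of three atoms: C6, N8 and N1. C6 carries one hydrogen and a triple bond to N8. N8 has the formal positive charge. N1 has one hydrogen and the formal negative charge. Now `C[Si](C)(C)O[CH:2]=[CH2:5]`. It has one double bond, from C2 to C5. C2 carries one hydrogen and an oxygen, and that oxygen bears the trimethylsilyl group. C5 is a bare methylene end. So the chain has a carbon end and a nitrogen end, and the alkene has one end with oxygen on it and one end without. Two ends meet two ends. That gives exactly two ways to join them.

I write both down. On the substituted carbon at carbon path, C6-C2 and N1-C5 form: `[CH:6]#[N+:8][NH-:1].C[Si](C)(C)O[CH:2]=[CH2:5]>>C[Si](C)(C)O[C@H:2]1[CH:6]=[N:8][NH:1][CH2:5]1`. C2 ends up between C6 and C5 in `C[Si](C)(C)O[C@H:2]1[CH:6]=[N:8][NH:1][CH2:5]1`, a ring of five atoms. On the substituted carbon at nitrogen path, C6-C5 and N1-C2 form: `[CH:6]#[N+:8][NH-:1].C[Si](C)(C)O[CH:2]=[CH2:5]>>C[Si](C)(C)O[C@@H:2]1[NH:1][N:8]=[CH:6][CH2:5]1`. Here C2 ends up between N1 and C5 in `C[Si](C)(C)O[C@H:2]1[CH2:5][CH:6]=[N:8][NH:1]1`, again a ring of five atoms. On both paths C6-N8 drops to a double bond and C2-C5 drops to a single bond. The fork is only a matter of who pairs with whom.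

What would the structures alone suggest? The forecaster reasoned that the empty orbital of the chain would be concentrated on C6. It reasoned that the filled orbital of the alkene would be concentrated on C5. The forecaster expected that C6 would pair with C5 and N1 with C2. It argued that the oxygen next to C2 would ease the positive charge growing there. The forecaster thought that the other pairing would leave the oxygen unable to help. The forecaster expected that the substituted carbon at nitrogen path would have the lower barrier. It also guessed the size of the gap.

Energies are given in electronic energy at ωB97M-V/def2-TZVP//B3LYP-D3(BJ)/def2-SVP in the gas phase, unless something else is named, and a barrier is counted from the separated molecules. As to direction, the blind forecast that the substituted carbon at nitrogen path would have the lower barrier holds: the barrier in electronic energy above the separated molecules at ωB97M-V/def2-TZVP//B3LYP-D3(BJ)/def2-SVP in the gas phase on the substituted carbon at carbon path, 11.0 kcal/mol, is higher than that on the substituted carbon at nitrogen path, 8.2 kcal/mol. The blind forecast of 3.5 kcal/mol for the gap by which the substituted carbon at nitrogen path would lie below the other, both barriers taken in electronic energy above the separated molecules at ωB97M-V/def2-TZVP//B3LYP-D3(BJ)/def2-SVP in the gas phase, came out 0.7 kcal/mol too large, which counts as a hit. I note that the barrier in electronic energy above the separated molecules at ωB97M-V/def2-TZVP//B3LYP-D3(BJ)/def2-SVP in the gas phase of the substituted carbon at carbon path lies 2.8 kcal/mol above that of the substituted carbon at nitrogen path. The substituted carbon at nitrogen path is favoured over the substituted carbon at carbon path, of the paths computed.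

Now I go to the saddle points behind these barriers. At each transition state the reacting atoms form a ring of five atoms. I take the forming bonds path by path. The optimised structure on one path has lengths of 2.25 Å for C6-C2 and 2.37 Å for N1-C5 at the transition state of the substituted carbon at carbon path. The other path has lengths of 2.22 Å for C6-C5 and 2.66 Å for N1-C2 at the transition state of the substituted carbon at nitrogen path.

How far have those bonds come? I need a yardstick for that. By bond order is meant the Wiberg bond order in the IAO basis, at B3LYP-D3(BJ)/def2-SVP. Side by side, the mean share of their change in bond order that the two forming bonds have made at the transition state of the substituted carbon at carbon path, 28%, is larger than that at the transition state of the substituted carbon at nitrogen path, 22%. The transition state is early in both paths. Do the two new bonds of a path keep pace with each other? The synchronicity at the transition state of the substituted carbon at nitrogen path, 0.67, is smaller than that at the transition state of the substituted carbon at carbon path, 0.94.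

Now the products, the two rings I wrote down at the fork. The reaction energy in electronic energy between the separate, relaxed molecules of the two sides at ωB97M-V/def2-TZVP//B3LYP-D3(BJ)/def2-SVP in the gas phase on the substituted carbon at nitrogen path, -71.3 kcal/mol, is lower than that on the substituted carbon at carbon path, -64.7 kcal/mol.

One last pair of barriers remains. The barrier in electronic energy above the separated molecules at B3LYP-D3(BJ)/def2-SVP in the gas phase on the substituted carbon at carbon path, 6.9 kcal/mol, is higher than that on the substituted carbon at nitrogen path, 3.7 kcal/mol.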